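Two bonds have to be made in `CC[N+:1](=[CH2:7])[O-:8].NC(=O)[CH:2]=[CH2:5]>>CC[N:1]1[CH2:7][CH2:5][C@H:2](C(N)=O)[O:8]1`: C7-C5 and O8-C2. Nothing is broken outright as drawn. C7-N1 drops to a single bond, and C5-C2 drops to a single bond. N1-O8 is drawn single on both sides of the arrow, and it is a ring bond in the product.

Which ends of the two molecules meet? On the left stands a nitrone: N1 carries an ethyl group, a double bond to the methylene carbon C7 and a single bond to O8. The other molecule is acrylamide, with a double bond between the methylene carbon C5 and C2, and the amide group on C2. The drawn product joins the two methylene carbons, C7 to C5, and puts O8 on C2, the carbon with the amide group.

What becomes of the formal charges? N1 is drawn with a positive formal charge and O8 with a negative one. In the product both are neutral: N1 has three single bonds, to the ethyl group, C7 and O8, and O8 has two, to N1 and C2.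

What does the product look like? Its new skeleton runs N1, C7, C5, C2, O8 and back to N1, a saturated ring of five atoms. The ethyl group stays on N1 and the amide group on C2, which is a stereocentre as drawn and carries one hydrogen. C7 and C5 are methylene groups of the ring.

What shape does the crossing take? At the saddle point the reacting atoms N1, C7, C5, C2 and O8 form a ring of five atoms. That transition state is exo, with the amide carbonyl group s-cis to the C5-C2 double bond.

How high is this saddle point? Each number in a solvent rests on single points at the gas-phase geometries, in electronic energy at B3LYP-D3(BJ)/def2-SVP, and is set against the gas phase; the barrier is counted from the complex of the two partners; up to 0.5 kcal/mol counts as about the same. The calculation gives this step a barrier of 10.2 kcal/mol in the gas phase.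

Acetonitrile lowers the barrier by 0.2 kcal/mol in the conductor-like model and lowers it by 0.7 kcal/mol in SMD: the first counts as about the same as in the gas phase. Toluene leaves the barrier unchanged to the tenth of a kcal/mol in the conductor-like model and lowers it by 0.4 kcal/mol in SMD: both count as about the same as in the gas phase. Between the two solvents in the conductor-like model the barrier differs by 0.2 kcal/mol, which counts as about the same.

Charges are IAO charges. The labelled atoms are N1, C7 and O8 of the nitrone and C2 and C5 of acrylamide, and the bonds that change at them are C7-C5, O8-C2, C7-N1, C5-C2 and N1-O8, the last only in its computed bond order, as it is drawn single on both sides. The labelled atoms bear 0.25 e less charge, whatever its sign, at the transition state than at the reactant end of the path. In every 100 steps computed alike whose labelled atoms bear over 0.10 e less charge, signs aside, at the transition state, acetonitrile in the conductor-like model lowers the barrier in 31, raises it in 33 and leaves it about the same in 36: this step belongs to the 36 with about the same barrier; in SMD acetonitrile lowers this step's barrier.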